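The trifluoroacetyl member: `O=C(C(F)(F)F)[C:9]1=[CH:5][CH2:1][CH2:2]1>>O=C(C(F)(F)F)[C:9]([CH:5]=[CH2:1])=[CH2:2]`. The 4-methoxyphenyl member: `COc1ccc([C:9]2=[CH:5][CH2:1][CH2:2]2)cc1>>COc1ccc([C:9]([CH:5]=[CH2:1])=[CH2:2])cc1`. The two reactions shown share their class: either one, taken from left to right as drawn, is an electrocyclic ring opening of a cyclobutene.

One connection between atoms differs from left to right, in the trifluoroacetyl member and the 4-methoxyphenyl member alike: C1-C2 breaks, and no new connection appears. Left-hand side of each: a four-membered carbon ring of C9, C5, C1 and C2, with its double bond between C9 and C5. Right-hand side of each: those four carbons as an open-chain diene, running C2, C9, C5, C1, with C2 and C1 as its methylene ends. C5-C9 drops to a single bond. C1-C5 rises to a double bond. C9-C2 rises to a double bond.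

Now the group that changes. It sits directly on C9, an atom whose bonds change, on both sides of each reaction. On the left, C9 is a ring atom; on the right, it is an inner carbon of the chain. C2 is bonded to C9 on both sides, which puts one end of the broken bond next to the group's attachment point; C1 is further off. In the trifluoroacetyl member, C9 carries the carbonyl carbon, and that carbon bears the oxygen and the trifluoromethyl group. In the 4-methoxyphenyl member, C9 carries a benzene ring, with the methoxy group in the para position, further off from the atoms whose bonds change.

Right-hand side less left-hand side, taken between the reactant and the product, each at its lowest located minimum: that is either member's reaction energy; a difference of 1.0 kcal/mol or less is too close to call; above that, the lower reaction energy is the more negative or less positive one; only the level changes; the reaction energies stay electronic and in the gas phase; the structures of reactants and products were optimised once, at B3LYP-D3(BJ)/def2-SVP, and both levels use them. The trifluoroacetyl member has a reaction energy of -4.3 kcal/mol at B3LYP-D3(BJ)/def2-SVP, the 4-methoxyphenyl member one of -5.8 kcal/mol: a difference of 1.5 kcal/mol, and the 4-methoxyphenyl member lies lower. For the reaction energy at B3LYP-D3(BJ)/def2-TZVP the calculation returns -5.6 kcal/mol for the trifluoroacetyl member and -8.8 kcal/mol for the 4-methoxyphenyl member, so that the 4-methoxyphenyl member lies 3.2 kcal/mol lower. The difference, the 4-methoxyphenyl member's reaction energy less the trifluoroacetyl member's, is itself a reaction energy: that of a formal exchange, the 4-methoxyphenyl member's reaction run forwards and the trifluoroacetyl member's run backwards. From B3LYP-D3(BJ)/def2-SVP to B3LYP-D3(BJ)/def2-TZVP, -1.3 kcal/mol is the shift of the trifluoroacetyl member's reaction energy and -3.0 kcal/mol that of the 4-methoxyphenyl member's; that takes the difference from -1.5 kcal/mol to -3.2 kcal/mol: a change of 1.7 kcal/mol. The count for this class covers 177 pairs built from 120 reactions: a reaction energy shifts by 2.6 kcal/mol in the median, a difference by 0.4 kcal/mol (sizes only); eight in ten differences change by 0.8 kcal/mol at most; for the 114 pairs that can be ranked at B3LYP-D3(BJ)/def2-SVP, the ranking at B3LYP-D3(BJ)/def2-TZVP is the same in 105, reversed in none and too close to call in 9; this pair is one of the pairs counted for the class. For a pair of the class that was not counted, no correction is applied: the difference at B3LYP-D3(BJ)/def2-SVP is taken over at B3LYP-D3(BJ)/def2-TZVP, and eight times out of ten that misses by 0.8 kcal/mol or less; of the 114 ranked pairs the ranking survives in 105; one reaction energy alone shifts by 2.6 kcal/mol in the median, at least double the 0.4 kcal/mol of a difference; agreement between the two settings is counted; the accuracy of either level is a separate matter. This pair's own difference changes by 1.7 kcal/mol between the two settings, outside the rule's 0.8 kcal/mol; and the 4-methoxyphenyl member keeps the lower reaction energy from B3LYP-D3(BJ)/def2-SVP to B3LYP-D3(BJ)/def2-TZVP.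

How often such an estimate holds was counted on some computed cases of the class; for further cases it may hold less often.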